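Two bonds have to be made in `COC[N:4]=[N+:6]=[N-:2].CC/[CH:8]=[CH:5]/C>>CC[C@H:8]1[N:2]=[N:6][N:4](COC)[C@@H:5]1C`: N4-C5 and N2-C8. No bond has to be broken outright, yet N4-N6 drops to a single bond and C5-C8 drops to a single bond. N4 is the azide nitrogen that carries the methoxymethyl group, C5 is the alkene carbon that carries the methyl group, and C8 is the alkene carbon that carries the ethyl group. The drawing fixes which end of the azide joins which carbon: N4 goes to C5, and N2 goes to C8. N6, the central azide nitrogen, stays bonded to nitrogen alone. In the drawn product, N2, N6, N4, C5 and C8 stand in a five-membered ring.

The step drawn here, read from left to right, is a 1,3-dipolar cycloaddition of an azide to an alkene.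

At the saddle point the reacting atoms form a ring of five atoms. That saddle point and the minima on both sides were optimised at B3LYP-D3(BJ)/def2-SVP in the gas phase. Every other level in this discussion is a single point on those geometries. What does each level give for the height of this one saddle point, and what for the reaction energy? How far does each barrier stand from the value at the level of the geometry?

One convention comes first: unless the sentence names something else, read every energy as electronic energy at B3LYP-D3(BJ)/def2-SVP in the gas phase and every barrier as measured from the separated molecules. The starting value for this saddle point is a barrier of 13.5 kcal/mol above the separated molecules, in electronic energy at B3LYP-D3(BJ)/def2-SVP in the gas phase. The single points are taken in the order of their names: B3LYP-D3(BJ)/6-31G(d), then M06-2X/6-31G(d), then M06-2X/def2-TZVP. The series opens with a barrier of 12.6 kcal/mol above the separated molecules, in electronic energy at B3LYP-D3(BJ)/6-31G(d)//B3LYP-D3(BJ)/def2-SVP in the gas phase. Next stands a barrier of 17.7 kcal/mol above the separated molecules, in electronic energy at M06-2X/6-31G(d)//B3LYP-D3(BJ)/def2-SVP in the gas phase. The series closes with a barrier of 23.3 kcal/mol above the separated molecules, in electronic energy at M06-2X/def2-TZVP//B3LYP-D3(BJ)/def2-SVP in the gas phase.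

Now the reaction energies, which compare the two sides of the step. The calculation starts here from a -32.1 kcal/mol reaction energy between the separate, relaxed molecules of the two sides, in electronic energy at B3LYP-D3(BJ)/def2-SVP in the gas phase. The single points open with a -33.3 kcal/mol reaction energy between the separate, relaxed molecules of the two sides, in electronic energy at B3LYP-D3(BJ)/6-31G(d)//B3LYP-D3(BJ)/def2-SVP in the gas phase. Next stands a -39.3 kcal/mol reaction energy between the separate, relaxed molecules of the two sides, in electronic energy at M06-2X/6-31G(d)//B3LYP-D3(BJ)/def2-SVP in the gas phase. The last of them brings a -31.3 kcal/mol reaction energy between the separate, relaxed molecules of the two sides, in electronic energy at M06-2X/def2-TZVP//B3LYP-D3(BJ)/def2-SVP in the gas phase.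

That leaves the barriers again, each set against the starting value, in the same order of levels. In electronic energy in the gas phase, the change from B3LYP-D3(BJ)/def2-SVP to B3LYP-D3(BJ)/6-31G(d)//B3LYP-D3(BJ)/def2-SVP moves the barrier, counted from the separated molecules, by 0.9 kcal/mol: the two values count as about the same. For the next level in the series, in electronic energy in the gas phase, the change from B3LYP-D3(BJ)/def2-SVP to M06-2X/6-31G(d)//B3LYP-D3(BJ)/def2-SVP raises the barrier, counted from the separated molecules, by 4.2 kcal/mol. Last in the series, in electronic energy in the gas phase, the change from B3LYP-D3(BJ)/def2-SVP to M06-2X/def2-TZVP//B3LYP-D3(BJ)/def2-SVP raises the barrier, counted from the separated molecules, by 9.8 kcal/mol.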